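How far along its path does the saddle point of this step lie, and does that go with the other steps of its class?

Let us start at the reactant end of the path, before any bond has started to change, with the reaction as drawn: `COC(=O)[c:3]1oc(=O)[cH:7][cH:8][cH:6]1.C[C:9]#[CH:2]>>COC(=O)[C@:3]12OC(=O)[C@H:7]([CH:8]=[CH:6]1)[CH:2]=[C:9]2C`. The step drawn here, read from left to right, is a Diels-Alder reaction of a 2-pyrone with an alkyne.

At this end there are two molecules. One is the pyrone, a ring of six atoms: going round, C3, the ring oxygen, the ring carbonyl carbon, C7, C8 and C6. As drawn, it holds two carbon-carbon double bonds, one between C3 and C6 and one between C7 and C8, with a single bond between C6 and C8. These four carbons are the diene, and its two ends are C3 and C7. The other molecule is an alkyne of three carbons: C2 and C9 share the triple bond, and a methyl group makes up the third carbon.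

Now look at what sits on the reacting atoms. C3 bears the ester group, a methoxycarbonyl group, and is also bonded to the ring oxygen. C7 bears a hydrogen and stands next to the ring carbonyl carbon. C6 and C8 each bear a hydrogen. On the alkyne, C9 bears the methyl group and C2 bears a hydrogen.

Next, read across to the product. Two bonds form. C7-C2 is a new bond between the ring carbon next to the carbonyl and the hydrogen-bearing end of the alkyne. C3-C9 is a new bond between the ring carbon with the ester group and the methyl-bearing end of the alkyne. No bond breaks. C7-C8 drops to a single bond, C6-C3 drops to a single bond, and C8-C6 rises to a double bond. C2-C9, the triple bond of the alkyne, is a double bond in the product.

The two new bonds differ as drawn: C3-C9 links two carbons that each bear a group other than hydrogen, and C7-C2 links two carbons that each bear a hydrogen. In the product, three bridges link C3 and C7: the ring oxygen with the carbonyl carbon, then C6 with C8, then C9 with C2. The ester group stays on C3, and the methyl group stays on C9.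

A bond's progress is the share made of its change in Wiberg bond order from end to end of the path; the energies, electronic, in the gas phase, at B3LYP-D3(BJ)/def2-SVP, count from the complex of the two partners. This step's barrier is 24.5 kcal/mol and its reaction energy -27.5 kcal/mol. The saddle point in numbers: C7-C2 2.12 Å (bond order 0.39) and C3-C9 2.35 Å (bond order 0.28). The 157 steps of its class, computed alike, have a median of 33% for how far the two forming bonds have come at the saddle point, and eight of ten lie between 31% and 35%; here it is 34% on the mean: this step lies at the upper edge of that span, within a point of its end. These steps split at their median reaction energy, -31.9 kcal/mol: the more downhill half has its saddle points at a median of 32%, the other half at 34%: in this class the bonds have come less far at the saddle points of the more downhill steps; this step is of the less downhill half. Three classes, computed alike and ordered by their median reaction energies, each with that median and, behind it, the median of how far the bonds have come at its saddle points: 126 steps of the kind a 1,3-dipolar cycloaddition of an azomethine imine to an alkene: -37.4 kcal/mol, 31%; this step's own class, 157 steps: -31.9 kcal/mol, 33%; 386 steps of the kind a cheletropic loss of carbon monoxide from a cyclic ketone to a diene: +28.9 kcal/mol, 58%. Eight of ten or more of the steps of this step's class keep within 2 points of its median; allow for as much on a next step of the class; less far the more downhill that next step is.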